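`CO[C:2]1=[C:5](OC(C)C)[CH2:9][S:8](=O)(=O)[CH2:4]1>>CO[C:2]([C:5](OC(C)C)=[CH2:9])=[CH2:4].O=[S:8]=O`

`CO[C:2]1=[C:5](C=O)[CH2:9][S:8](=O)(=O)[CH2:4]1>>CO[C:2]([C:5](C=O)=[CH2:9])=[CH2:4].O=[S:8]=O`

Read from left to right, both reactions drawn here are of one class: each is a cheletropic loss of sulfur dioxide from a 3-sulfolene to a diene.

The isopropoxy member and the formyl member share the same core: a five-membered ring of C2, C5, C9, S8 and C4, with a double bond between C2 and C5. S8 carries two oxygens and sits between the methylene carbons C4 and C9. C2 carries a methoxy group in both. Same bond changes in both, too: C9-S8 and C4-S8 break, so S8 comes off with its two oxygens as sulfur dioxide. C9-C5 rises to a double bond, C2-C4 rises to a double bond, and C5-C2 drops to a single bond. Now the one thing that differs, the group on C5: an isopropoxy group, attached through its oxygen, in the isopropoxy member, and a formyl group, attached through its carbon, in the formyl member. Note where it sits: directly on a reacting atom. C5 is part of both C9-C5 and C5-C2. C5 has no bond to S8 and is joined to it through C9. The organic product is an open-chain diene with methylene ends C4 and C9, the methoxy group on C2 and the varied group on C5: `C=C(OC)C(=C)OC(C)C` from the isopropoxy member, `C=C(C=O)C(=C)OC` from the formyl member.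

One set of geometries, from B3LYP-D3(BJ)/def2-SVP, serves both kinds of energy, and the harmonic frequencies come from there too; all barriers here come from one level, B3LYP-D3(BJ)/def2-SVP, in the gas phase; no lower barrier is named where the two lie within 1.0 kcal/mol; the zero of both barriers is the reactant at its lowest located minimum; to get the zero-point-corrected energy, the harmonic vibrations' zero-point energy is added to the electronic energy.

The isopropoxy member comes to a barrier of 18.1 kcal/mol in electronic energy, the formyl member to one of 19.8 kcal/mol; between the two lies a gap of 1.7 kcal/mol, the isopropoxy member being the lower.

In the zero-point-corrected energy the barrier is 16.3 kcal/mol for the isopropoxy member and 18.0 kcal/mol for the formyl member: the isopropoxy member has the lower one, by 1.7 kcal/mol.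

With the change of the kind of energy the isopropoxy member's barrier moves by -1.8 kcal/mol and the formyl member's by -1.8 kcal/mol; the gap, the formyl member's barrier less the isopropoxy member's, stays at +1.7 kcal/mol: no move, to the tenth.

Taking the counted pairs of the class together, 397 pairs of 293 reactions, by size, the median move is 1.9 kcal/mol for a barrier and 0.2 kcal/mol for a gap, and eight gaps of ten move by 0.3 kcal/mol or less; among the 225 pairs with a called gap in electronic energy the order is the same in the zero-point-corrected energy for 211, the other way round for none and too close to call for 14; this pair is among those counted.

As for a further pair of this class, the gap in electronic energy carries over to the zero-point-corrected energy as it is, within 0.3 kcal/mol in eight cases of ten; the barriers themselves move at least twice as far: 1.9 kcal/mol in the median against 0.2 kcal/mol; these numbers leave aside how near the harmonic treatment comes to the truth.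

The gap of this pair moves by 0.0 kcal/mol, which lies within the 0.3 kcal/mol of eight in ten; the isopropoxy member has the lower barrier in electronic energy and in the zero-point-corrected energy alike: the order holds.

How often such an estimate holds was counted on some computed cases of the class; for further cases it may hold less often.

Outside that comparison, on the same geometries, the more reliable ωB97M-V/def2-TZVP gives electronic barriers of 32.4 kcal/mol for the isopropoxy member and 33.6 kcal/mol for the formyl member.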